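Student: My notes quote several values for "the barrier" of this formate elimination; which one is it?

Tutor: Look at the drawn structure `O=C1CCC[CH2:7][C@H:5]1[O:2][CH:3]=[O:6]`. A six-membered carbon ring carries a ketone group. Next to that ketone sits C5, which bears the formate ester through O2. Its other ring neighbour, C7, carries H7. In the step H7-O6 forms, while H7-C7 and C5-O2 are lost. C7-C5 and C3-O2 rise to double bonds, while C3-O6 drops to a single bond. The products are `O=CO` and `O=C1C=CCCC1`, and the reacting atoms make a ring of six at the transition state.

The forecaster reasoned that such a cyclic elimination should be demanding, since several bonds reorganise at once. It reasoned that the formyl oxygen would be a poor base for taking up the hydrogen. The forecaster expected the new double bond to be conjugated with the ketone, which should ease the climb somewhat. It thought that the small formate group and the ring would let the atoms reach each other readily. For the reaction energy, the forecaster argued that the bonds given up should outweigh those made, and it expected conjugation to recover a part.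

Now the convention: barriers are counted from the reactant at its lowest located minimum; unless something else is named they are given in electronic energy, in the gas phase, at ωB97M-V/def2-TZVP//B3LYP-D3(BJ)/def2-SVP. The saddle point then stands at a barrier of 54.2 kcal/mol in electronic energy above the reactant at its lowest located minimum at ωB97M-V/def2-TZVP//B3LYP-D3(BJ)/def2-SVP in the gas phase. On that height, the blind forecast of 44.0 kcal/mol for the barrier in electronic energy above the reactant at its lowest located minimum at ωB97M-V/def2-TZVP//B3LYP-D3(BJ)/def2-SVP in the gas phase was 10.2 kcal/mol too low. The blind forecast of 9.0 kcal/mol for the reaction energy in electronic energy between the separate, relaxed molecules of the two sides at ωB97M-V/def2-TZVP//B3LYP-D3(BJ)/def2-SVP in the gas phase was 5.0 kcal/mol too low.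

The starting point of the count comes next. For the same saddle point the calculation also has a barrier of 48.1 kcal/mol in electronic energy above the minimum at the reactant end of the path at ωB97M-V/def2-TZVP//B3LYP-D3(BJ)/def2-SVP in the gas phase.

Then the kind of energy. As the next rung, going from electronic energy to electronic energy with zero-point energy at B3LYP-D3(BJ)/def2-SVP in the gas phase lowers the barrier, counted from the reactant at its lowest located minimum, by 4.8 kcal/mol. One rung further, going from electronic energy to enthalpy at B3LYP-D3(BJ)/def2-SVP in the gas phase lowers the barrier, counted from the reactant at its lowest located minimum, by 4.7 kcal/mol. With the harmonic entropy included, going from electronic energy to free energy (harmonic, 1 atm) at B3LYP-D3(BJ)/def2-SVP in the gas phase lowers the barrier, counted from the reactant at its lowest located minimum, by 5.2 kcal/mol.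

The treatment after Grimme places each vibration's entropy between that of a harmonic oscillator and that of a free rotor, closer to the rotor the softer the vibration, while zero-point energy and enthalpy stay harmonic. With it, the same saddle point is quoted as a barrier of 49.2 kcal/mol in free energy (low modes after Grimme, 1 M) above the reactant at its lowest located minimum at ωB97M-V/def2-TZVP//B3LYP-D3(BJ)/def2-SVP in the gas phase.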